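The forecaster reasoned that the drawn reaction, `C[C:5](=O)[OH:1].C/[CH:2]=[N:9]/O>>C[C:5](=O)[C@@H:2](C)[N:9](O)[OH:1]`, was a four-center exchange. Partner A is `C[C:5](=O)[OH:1]`, which bears O1 and C5, and partner B is `C/[CH:2]=[N:9]/O`, which bears C2 and N9. The structures show what has to happen. In partner A, C5 carries a methyl group, a doubly bonded oxygen and the hydroxyl oxygen O1. In partner B, C2 carries a methyl group and a hydrogen and is doubly bonded to N9, and N9 carries a hydroxyl group. The bonds C5-C2 and O1-N9 form, C5-O1 breaks, and C2-N9 drops to a single bond. O1 keeps its hydrogen as it moves from C5 to N9. C5 keeps its methyl group and its doubly bonded oxygen, which leaves a ketone, and N9 ends up with two hydroxyl groups.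

The forecaster expected a four-membered cyclic arrangement to be poorly aligned for orbital overlap. It reasoned that the carbon-oxygen bond of the acid would be strong. It thought the oxime carbon would be a poor nucleophile toward a carbonyl carbon without activation. The forecaster judged the product unattractive, since the step would trade a stable acid and a carbon-nitrogen double bond for a ketone and a nitrogen with two hydroxyl groups. The forecaster concluded that the step would be uphill and that these features would weigh on its barrier. It inferred that an uphill step should have a late transition state resembling the product. The forecaster pictured C5-C2 as substantially formed but still stretched beyond a normal single bond. It expected O1-N9 to be likewise advanced and stretched.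

In the calculation, the four reacting atoms C5, C2, N9 and O1 stand in one ring at the transition state. The new carbon-carbon bond comes up for inspection now. The computed path passes through C5-C2 at 1.66 Å at the transition state and ends with C5-C2 at 1.54 Å at the product end of the path. The blind forecast of 2.05 Å for C5-C2 at the transition state was 0.39 Å too long. The second new bond joins O1 to N9, and the path passes through O1-N9 at 2.02 Å on its way to O1-N9 at 1.42 Å at the product end of the path. The blind forecast of 1.90 Å for O1-N9 at the transition state was 0.12 Å too short, which counts as a hit. The bond that breaks has C5-O1 at 1.36 Å at the reactant end of the path and C5-O1 at 1.71 Å at the transition state.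

Bond orders give a second measure of the same changes. The charges are IAO charges and the bond orders are of Wiberg's kind, in the IAO basis, at B3LYP-D3(BJ)/def2-SVP. The saddle point shows a bond order of 0.73 for C5-C2 at the transition state, a bond order of 0.53 for C5-O1 and a bond order of 0.36 for O1-N9. The carbon-nitrogen bond of partner B shows a bond order of 1.13 for C2-N9. How far has each bond come by this point? C5-C2 stands at 78% of its change in bond order, C5-O1 stands at 50% of its change in bond order and O1-N9 stands at 37% of its change in bond order. The three forming and breaking bonds have made 55% of their change in bond order on average. As for the position on the path, the blind forecast that the transition state would be late does not hold: this is a central transition state. C5-C2 is further along than O1-N9 at the transition state, and along the path C5-O1 lags behind C5-C2. Along the path the bonds change in one stage, with a synchronicity of 0.79 at the transition state. On the question of charge, partner A has taken up 0.28 e of charge at the transition state, and partner B has given up 0.28 e of charge at the transition state.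

What remains is the cost of reaching this structure. Unless something else is named, an energy here is an electronic energy at ωB97M-V/def2-TZVP on geometries from B3LYP-D3(BJ)/def2-SVP in the gas phase, and a barrier is counted from the complex of the two partners. Each partner pays for its change of shape, and the electronic distortion energy of partner A at B3LYP-D3(BJ)/def2-SVP in the gas phase, 61.8 kcal/mol, is larger than that of partner B, 39.3 kcal/mol. The 61.8 kcal/mol of electronic energy to distort partner A, the 39.3 kcal/mol of electronic energy to distort partner B and the electronic interaction energy of -20.9 kcal/mol between them add up to the barrier of 80.2 kcal/mol in electronic energy above the separated molecules at B3LYP-D3(BJ)/def2-SVP in the gas phase. The step as a whole carries a reaction energy in electronic energy between the minima at the two ends of the path at ωB97M-V/def2-TZVP//B3LYP-D3(BJ)/def2-SVP in the gas phase that comes to 32.4 kcal/mol. For the climb itself, the calculation gives an 85.8 kcal/mol barrier in electronic energy above the complex of the two partners at ωB97M-V/def2-TZVP//B3LYP-D3(BJ)/def2-SVP in the gas phase. The blind forecast of 48.0 kcal/mol for the barrier in electronic energy above the complex of the two partners at ωB97M-V/def2-TZVP//B3LYP-D3(BJ)/def2-SVP in the gas phase was 37.8 kcal/mol too low.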